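The atom labels that name the bonds to be made and broken stand in the reaction as drawn: `CC(C)/[CH:6]=[S+:9]/[O-:1].c1cc([CH:5]=[CH2:4])co1>>CC(C)[C@H:6]1[S:9][O:1][CH2:4][C@H:5]1c1ccoc1`. The step drawn here, read from left to right, is a 1,3-dipolar cycloaddition of a sulfine (a thiocarbonyl oxide) to an alkene. This sulfine has two forms, and this step starts from the one with the larger group on carbon across from the oxygen; its barrier and reaction energy count from that form alone.

The sulfine `CC(C)/[CH:6]=[S+:9]/[O-:1]` has a chain of three atoms: C6 is double-bonded to S9, which carries a positive formal charge, and O1, single-bonded to S9, carries a negative formal charge. C6 also bears an isopropyl group and one hydrogen. The alkene `[CH2:4]=[CH:5]c1ccoc1` is a furan with a vinyl group on a ring carbon that is not bonded to the ring oxygen. C5 is the vinyl carbon attached to the furan and bears one hydrogen, and C4 is the methylene end. Two bonds form, C6-C5 and O1-C4. C6-S9 drops to a single bond, and C5-C4 drops to a single bond. The product `CC(C)[C@H:6]1[S:9][O:1][CH2:4][C@H:5]1c1ccoc1` holds a saturated ring of five atoms, in the sequence S9, O1, C4, C5, C6, and neither S9 nor O1 carries a formal charge. Both C5 and C6 are drawn as stereocentres. The transition state is endo, and at the saddle point the reacting atoms form a ring of five atoms.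

Each barrier stands above the separated molecules; no structure was relaxed in a solvent model: each such model acts on the gas-phase geometries as they are; every barrier here is an electronic energy at B3LYP-D3(BJ)/def2-SVP. The barrier of this step is 7.8 kcal/mol in the gas phase, 10.7 kcal/mol in a conductor-like polarizable continuum model of acetonitrile, a shift of +2.9 kcal/mol with the change of medium. Taking the 492 counted steps of the class together, eight of ten shifts lie from +1.2 kcal/mol to +3.6 kcal/mol, around a median of +2.5 kcal/mol; this step belongs to those counted and lies within that span. When a further step of the class is taken up, add 2.5 kcal/mol to its barrier in the gas phase to estimate the one in the conductor-like model of acetonitrile, in most cases within 1.3 kcal/mol, the span's greatest distance from the median; the margin is on the shift alone, not on how true the continuum model is; the margin of this class is larger than half of its median shift (1.3 kcal/mol against 2.5 kcal/mol): in eight of ten counted steps the barrier shifts the same way, by +1.2 kcal/mol at one end and +3.6 kcal/mol at the other. This step's barrier by the rule is 7.8 kcal/mol plus 2.5 kcal/mol, which is 10.3 kcal/mol, beside 10.7 kcal/mol computed in the conductor-like model of acetonitrile; the two lie 0.4 kcal/mol apart, inside the margin; without the 2.5 kcal/mol of the rule the gap is 2.9 kcal/mol.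

How often such an estimate holds was counted on some computed cases of the class; for further cases it may hold less often.

Oxidised sulfur needs a larger basis than def2-SVP. With the geometries unchanged, a better level, ωB97M-V/def2-TZVP, gives this step a gas-phase barrier of 19.4 kcal/mol.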